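How high is the barrier when the substrate meets the norbornene in `[c:10]1(C)[n:2][n:3][c:4](-c2ccc(cc2)C(=O)Nc2nnc([nH]2)SCc2ccc(cc2)[N+]([O-])=O)[n:1][n:9]1.[C@@H]12C[C@H]([CH:7]=[CH:5]2)CC1>>[C@H]12CC[C@H]([C@H:5]3[C@@:10]4([N:2]=[N:3][C@@:4]([C@@H:7]13)(c1ccc(C(Nc3nnc(SCc5ccc(cc5)[N+](=O)[O-])[nH]3)=O)cc1)[N:1]=[N:9]4)C)C2`, and how long are the two forming bonds at the saddle point?

Let us begin with the first look at these structures. The forecaster reasoned that the tetrazine ring of the substrate would be the electron-poor half of the pair, with a low-lying acceptor orbital that the aryl group would lower further. The forecaster saw the structures, the bonds that change, the method and what was asked, but no number. It reasoned that the alkene of the norbornene would need little distortion. The forecaster argued that C4 and C10 would act as the two ends of a diene. The forecaster assumed that the two partners would stick together through contact with the flat, polarisable aryl substituent. It reasoned that this contact would make the climb to the transition state bigger. It concluded with one figure for the barrier, which would reflect both effects.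

The forecaster then turned to geometry. The forecaster reasoned that the transition state would be fairly early, so both forming bonds should stay long. It reasoned that the two ends of the diene would differ. The forecaster thought that C10 would bend out of its plane easily with only a small methyl group to carry. It argued that C4 would resist that bending because the aryl ring would lose its conjugation with the tetrazine ring. The forecaster expected the bond at C10 to be the shorter forming bond for that reason.

Now look at the drawing again. In kind, the step is a cycloaddition of an alkene to a tetrazine, as far as the bicycle that still holds nitrogen. Read off the drawing, C4-C7 and C10-C5 form, and C7-C5 drops to a single bond. N1-C4, C4-N3, C10-N9 and C10-N2 each drop to a single bond, and N9-N1 and N3-N2 each rise to a double bond.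

Your first question needs energies. OrbMol v2 (a neural network potential) supplied energies and geometries. The potential approximates ωB97M-V/def2-TZVPD. Geometries and energies both carry a correction from a small network taught on like steps at the potential's target DFT level. Values are gas-phase electronic energy, counted from the complex of both partners. The calculation puts the step at a 15.6 kcal/mol barrier. The blind forecast of 14.0 kcal/mol for the barrier was 1.6 kcal/mol too low. The energy of the whole step belongs beside that, and here the computed value is a reaction energy that comes to -21.5 kcal/mol, from start to end of the path. The barrier is counted from a single conformer and arrangement of the partners, and a lower one is not ruled out.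

Your second question concerns the two forming bonds, and their surroundings help to read them. Charges and Wiberg bond orders stem from GFN2-xTB. The alkene of the norbornene shows a C7-C5 bond order of 1.52 in the transition structure. The ring bonds at C4 show an N1-C4 bond order of 1.26 and a C4-N3 bond order of 1.22. The ring bonds at C10 show a C10-N9 bond order of 1.25 and a C10-N2 bond order of 1.22. The two nitrogen-nitrogen bonds show an N9-N1 bond order of 1.51 and an N3-N2 bond order of 1.55.

The new bond at C4 comes next, with a C4-C7 bond order of 0.26 and C4-C7 measuring 2.21 Å at the transition state. The forecast of 2.31 Å for C4-C7 lay 0.10 Å too long. For scale, beside it stands C4-C7 measuring 1.56 Å at the path's product end. The matching figure at C10 is C10-C5 measuring 1.55 Å in the path's last minimum. The new bond at C10 shows a C10-C5 bond order of 0.30 in the transition state. C10-C5 in the transition structure, 2.15 Å, is shorter than C4-C7, 2.21 Å. The blind guess of 2.20 Å for C10-C5 in the transition state lay 0.05 Å too long.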